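Take the step as drawn: `[H]/[C-:4]=[O+:8]\[H].CNC(C)(C)[CH2:6]C>>CNC(C)(C)[CH:6](C)[CH2:4][OH:8]`. On C4 sit one hydrogen and O8, which carries a hydrogen of its own; C4 bears a formal negative charge and O8 a formal positive one. C6 carries H6, a second hydrogen and a methyl group. Its neighbour is a carbon bearing two methyl groups and a methylamino group.

What has to change? C6-H6 breaks, C4-H6 forms, C6-C4 forms, and C4-O8 drops to a single bond, all in the same step. At the saddle point, C4, H6 and C6 form a ring of three atoms, and C4-O8 lies outside it. That saddle point and the minima on both sides were optimised at B3LYP-D3(BJ)/def2-SVP, and every other level here is a single point on those geometries.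

A sceptic accepts no barrier without its level. How high is this barrier at the level of the geometry? What does a change of level do to it, in which direction and by how much? One convention has to be fixed before any number: barriers are counted from the separated molecules; unless something else is named they are given in electronic energy, in the gas phase, at B3LYP-D3(BJ)/def2-SVP.

Begin with the level that keeps the basis set of the geometry's own level. In electronic energy in the gas phase, the change from B3LYP-D3(BJ)/def2-SVP to B3LYP/def2-SVP//B3LYP-D3(BJ)/def2-SVP raises the barrier, counted from the separated molecules, by 5.3 kcal/mol. And the level that differs in both functional and basis set? In electronic energy in the gas phase, the change from B3LYP-D3(BJ)/def2-SVP to ωB97M-V/def2-TZVP//B3LYP-D3(BJ)/def2-SVP raises the barrier, counted from the separated molecules, by 9.9 kcal/mol.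

What, then, is the height of the barrier at each level? On the geometries optimised at B3LYP-D3(BJ)/def2-SVP, the saddle point's and those of the minima on both sides, the barrier in electronic energy above the separated molecules in the gas phase comes to 5.1 kcal/mol at B3LYP-D3(BJ)/def2-SVP, 10.5 kcal/mol at B3LYP/def2-SVP and 15.1 kcal/mol at ωB97M-V/def2-TZVP.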